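Let us start with the drawing, because you can read a good deal off it before any number appears. Here is the propyl member: `C[C:9]1=[CH:5][CH:8]=[CH:3]C1.CCC[CH:4]=[O:7]>>CCC[C@@H:4]1[C@:9]2(C)C[C@@H:3]([CH:8]=[CH:5]2)[O:7]1`. The ring diene `C[C:9]1=[CH:5][CH:8]=[CH:3]C1` carries a methyl group on C9, one of its two end carbons, and a hydrogen on the other end, C3. The aldehyde `CCC[CH:4]=[O:7]` offers its carbonyl carbon C4 and its oxygen O7. What forms? Two new bonds, C9-C4 and C3-O7. Read the rest of the drawing too: C9-C5 and C8-C3 drop to single bonds, C5-C8 rises to a double bond, and C4-O7 drops to a single bond.

Now the second member, where the same diene meets `CC(=O)OC[CH:4]=[O:7]`. What has been changed? Only the group on C4, an atom that gains a bond, so the change sits directly on a reacting atom. At C4 both groups start with one methylene. Propyl goes on with two further carbons; acetoxymethyl carries an ester oxygen on that methylene.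

What would you expect from these structures? In the forecaster's view the aldehyde would be the electron-poor partner of the pair. The forecaster reasoned that anything making its carbonyl more electrophilic should ease the approach and bring the barrier down. It thought a plain alkyl chain like propyl would slightly deactivate the carbonyl. The forecaster expected the ester oxygen of the acetoxymethyl group to pull electron density out of the carbonyl through that short link. The forecaster assumed that the two groups would count alike in space and that the electronic difference would decide. It concluded that the acetoxymethyl member would have the lower barrier, and it guessed a size for the gap.

The level is ωB97M-V/def2-TZVP//B3LYP-D3(BJ)/def2-SVP in the gas phase, the energies are given in electronic energy and a barrier is counted from the separated molecules, unless something else is named. Each member's transition state is the exo one; the endo paths are not compared here. The blind forecast that the acetoxymethyl member would have the lower barrier holds: the barrier in electronic energy above the separated molecules at ωB97M-V/def2-TZVP//B3LYP-D3(BJ)/def2-SVP in the gas phase for the propyl member, 23.5 kcal/mol, is higher than that for the acetoxymethyl member, 22.0 kcal/mol. As for the size of the gap, the blind forecast of 2.0 kcal/mol for the gap by which the acetoxymethyl member would lie below the other, both barriers taken in electronic energy above the separated molecules at ωB97M-V/def2-TZVP//B3LYP-D3(BJ)/def2-SVP in the gas phase, came out 0.5 kcal/mol too large, which counts as a hit. In the calculation, the barrier in electronic energy above the separated molecules at ωB97M-V/def2-TZVP//B3LYP-D3(BJ)/def2-SVP in the gas phase of the propyl member lies 1.5 kcal/mol above that of the acetoxymethyl member.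

Now look at each transition state. By bond order is meant the Wiberg bond order in the IAO basis, at B3LYP-D3(BJ)/def2-SVP. Which bond do you ask about next? C9-C4, on the very atom that carries the changed group, and then C3-O7 at the other end of the diene. The two members are about the same in the C9-C4 distance, the C3-O7 distance, the share of its change in bond order that C9-C4 has made and the share of its change in bond order that C3-O7 has made, all at the transition state. And where does each member stand on the path? The transition state is central in both members.

Where does the step end? The reaction energy in electronic energy between the separate, relaxed molecules of the two sides at ωB97M-V/def2-TZVP//B3LYP-D3(BJ)/def2-SVP in the gas phase for the acetoxymethyl member, -12.6 kcal/mol, is lower than that for the propyl member, -10.4 kcal/mol.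

And at the level of the geometries themselves? The barrier in electronic energy above the separated molecules at B3LYP-D3(BJ)/def2-SVP in the gas phase for the propyl member, 20.4 kcal/mol, is higher than that for the acetoxymethyl member, 18.5 kcal/mol.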